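`Fc1ccc([N:8]=[N+:9]=[N-:6])cc1.C/[CH:5]=[CH:4]/C=O`

Look at the ring of five atoms that the reacting atoms form at the saddle point: N8, N9 and N6 of the azide, C4 and C5 of the alkene. The azide is `Fc1ccc([N:8]=[N+:9]=[N-:6])cc1`, with N8 on the fluorophenyl ring and N6 at the open end of the chain. Its partner is `C/[CH:5]=[CH:4]/C=O`, where C5 carries the methyl group and C4 carries the aldehyde group. What has to happen? N8-C5 forms and N6-C4 forms, and C5-C4 and N8-N9 each drop to a single bond. The product is `C[C@@H:5]1[N:8](c2ccc(F)cc2)[N:9]=[N:6][C@H:4]1C=O`, a five-membered ring in which N9 and N6 are drawn with a double bond between them. In the transition state found, the aldehyde's carbonyl group is s-cis to the reacting C5-C4 double bond.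

Now to the energies. You need a convention, so let me give it once: what follows is electronic energy at B3LYP-D3(BJ)/def2-SVP in the gas phase wherever nothing else is named, with each barrier counted from the separated molecules. The saddle point and the minima on both sides were optimised at that level, and every other level named below is a single point on those structures.

Here are the questions for you. What does each of the other two levels do to the barrier of this step, in which direction and by how much? And how high is the barrier itself at each level?

Take the shifts to begin with, and start with the level whose name stands closest to that of the geometry. Set against B3LYP-D3(BJ)/def2-SVP, B3LYP/def2-SVP//B3LYP-D3(BJ)/def2-SVP raises the barrier, counted from the separated molecules, by 8.2 kcal/mol, both in electronic energy in the gas phase. Then comes the level with another name and another basis set. Set against B3LYP-D3(BJ)/def2-SVP, ωB97M-V/def2-TZVP//B3LYP-D3(BJ)/def2-SVP raises the barrier, counted from the separated molecules, by 6.3 kcal/mol, both in electronic energy in the gas phase.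

And the barriers themselves, in the same order of levels? For the geometry's own level the calculation finds a barrier in electronic energy above the separated molecules at B3LYP-D3(BJ)/def2-SVP in the gas phase that comes to 12.1 kcal/mol. The next single point yields a barrier in electronic energy above the separated molecules at B3LYP/def2-SVP//B3LYP-D3(BJ)/def2-SVP in the gas phase that comes to 20.3 kcal/mol. The remaining single point yields a barrier in electronic energy above the separated molecules at ωB97M-V/def2-TZVP//B3LYP-D3(BJ)/def2-SVP in the gas phase that comes to 18.5 kcal/mol.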